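Across `CC[C:4](/[CH:5]=[N:6]/c1ccc(OC)cc1)=[N+:2]=[N-:7]>>CC[c:4]1[cH:5][n:6](-c2ccc(OC)cc2)[n:7][n:2]1`, the bond to be made is N6-N7, and no connection between two atoms has to be broken. As drawn, from left to right, this step is a ring closure of an alpha-diazoimine to a 1,2,3-triazole. The open chain of the reactant runs N6, C5, C4, N2, N7, so its two ends are the atoms that have to meet. C4 is the diazo carbon: it bears an ethyl group and is doubly bonded to N2, which carries a formal positive charge and is doubly bonded in turn to the terminal N7, which carries a formal negative charge. C5 bears one hydrogen and is doubly bonded to N6, the imine nitrogen. N6 carries a para-methoxyphenyl group, attached through the ring carbon opposite the methoxy group. In the product, the new N6-N7 bond closes a five-membered ring of C4, C5, N6, N7 and N2, and no atom carries a formal charge. In that ring as drawn, C5-C4 gains double-bond character, and N6-C5 and C4-N2 each drop to a single bond. N6 now bears the aryl group and has C5 and N7 as its ring neighbours, C4 bears the ethyl group, C5 bears the hydrogen, and N7 and N2 bear no substituent. Gas phase, electronic energies, barriers from the minimum at the reactant end of the path; the geometries come from B3LYP-D3(BJ)/def2-SVP. -2.2 kcal/mol: by so much this step's barrier moves from M06-2X/def2-TZVP, 11.2 kcal/mol, to ωB97M-V/def2-TZVP, 9.0 kcal/mol. In its class the 39 steps computed alike have a median move of -2.2 kcal/mol; eight of ten are found in the span from -2.7 kcal/mol to -2.2 kcal/mol: this step lies at the upper edge of that span. Take what M06-2X/def2-TZVP gives for the barrier of a next step computed alike, add the class's median, and the result estimates the ωB97M-V/def2-TZVP barrier within an allowance of 0.5 kcal/mol: eight of ten or more of the steps counted came within the allowance. Before anything is added, this step's two barriers stand 2.2 kcal/mol apart; the sum with the median is 9.0 kcal/mol, 0.0 kcal/mol the distance left: within the allowance. None of the 39 steps counted is this step.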